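The bonds to be made in `Clc1cccc(C[C:2]#[CH:8])c1.C[BH:3]C>>C[B:3](C)[C:2](Cc1cccc(Cl)c1)=[CH2:8]` are C2-B3 and C8-H3, and the bond to be broken is B3-H3. As drawn, from left to right, this step is a hydroboration of an alkyne by a free monomeric borane, boron and hydrogen adding to one side over four centres. Partner A is `[CH:8]#[C:2]Cc1cccc(Cl)c1`, which bears C2 and C8, and partner B is `C[BH:3]C`, which bears B3 and H3. C2 is the inner carbon of the triple bond and carries the methylene group that links it to the chlorinated ring. C8 is the terminal carbon and carries one hydrogen of its own. B3 carries two methyl groups besides H3. The C2-C8 triple bond drops to a double bond in the same step.

These structures leave several questions open. Which partner gives electrons to the other? Do C2-B3 and C8-H3 form at one pace, or does one of them run ahead? Where between reactant and product does the saddle point lie, and how high is it?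

The direction of electron flow comes first, and the frontier orbitals are the place to start. The calculation places the HOMO of partner A at -6.7 eV at B3LYP-D3(BJ)/def2-SVP and the LUMO of partner B at -0.8 eV at B3LYP-D3(BJ)/def2-SVP. For the two possible pairings, the gap from the HOMO of partner B to the LUMO of partner A at B3LYP-D3(BJ)/def2-SVP, 7.7 eV, is larger than the gap from the HOMO of partner A to the LUMO of partner B at B3LYP-D3(BJ)/def2-SVP, 5.9 eV. By bond order is meant the Wiberg bond order in the IAO basis, by charge the IAO charge, at B3LYP-D3(BJ)/def2-SVP. The charge on each partner at the saddle point gives the direct answer: partner A has given up 0.23 e of charge at the transition state, and partner B has taken up 0.23 e of charge at the transition state.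

Next comes the geometry of the saddle point. The optimised structure has C2-B3 at 1.79 Å and C8-H3 at 1.85 Å and B3-H3 at 1.25 Å at the transition state. The ends of the path supply the reference distances, with B3-H3 at 1.21 Å at the reactant end of the path, C2-B3 at 1.58 Å at the product end of the path and C8-H3 at 1.09 Å. In terms of bond order, C2-B3 stands at 49% of its change in bond order at the transition state, while C8-H3 stands at 13% of its change in bond order and B3-H3 stands at 21% of its change in bond order. As for the sequence, along the path C2-B3 changes before C8-H3. The motion across the saddle point is a further clue: the structure has a single imaginary frequency of 261i cm-1, and in that mode C8-H3 makes up 78% of the stretching of the three forming and breaking bonds in the imaginary mode. The path has a single stage, with a synchronicity of 0.62 at the transition state. As for its place between the two ends, the transition state is early, and on average the three forming and breaking bonds stand at 28% of their change in bond order at the transition state.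

Only the energies remain. Here the level is B3LYP-D3(BJ)/def2-TZVP//B3LYP-D3(BJ)/def2-SVP in the gas phase, energies are told in electronic energy and a barrier is measured from the complex of the two partners, save where something else is named. The calculation gives a barrier that comes to 8.5 kcal/mol in electronic energy above the complex of the two partners at B3LYP-D3(BJ)/def2-TZVP//B3LYP-D3(BJ)/def2-SVP in the gas phase for the climb to this saddle point. Past it, the computed path ends with a -44.5 kcal/mol reaction energy in electronic energy between the minima at the two ends of the path at B3LYP-D3(BJ)/def2-TZVP//B3LYP-D3(BJ)/def2-SVP in the gas phase.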